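On seeing the structures, the forecaster thought of a three-atom unit adding across an alkene in one step. The atoms can be read off the drawing: partner A is `[CH2:5]=[N+:1](C)[N-:8]C(C)=O`, which bears N1, C5 and N8, and partner B is `[CH2:4]=[CH:6]C=O`, which bears C4 and C6. In the first molecule C5 is a methylene carbon doubly bonded to the cationic N1, which bears a methyl group and is joined to the anionic N8, and N8 carries an acetyl group. In the second, C4 is the terminal alkene carbon and C6 bears the aldehyde group. The bonds C5-C4 and N8-C6 form, so a five-membered ring closes in the product `CC(=O)N1[C@H](C=O)CCN1C`.

The forecaster reasoned that the acetyl group would pull density away from N8, and therefore mistook C5 for the unit's more nucleophilic end, which in an azomethine imine like this one is the terminal nitrogen, N8. It reasoned that C4 would be the electrophilic position of the alkene. The contact of these two carbons should therefore be the shorter one at the saddle point. The forecaster argued that the bond from N8 to C6 should lag and be the longer one. For the energy, the forecaster judged the pairing of the two molecules to be a good one, and it expected a barrier of middling height. The forecaster concluded that the forming bonds would still be long and that both pi systems would be only slightly distorted, so that the saddle point should lie early on the path.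

What has to be known first is the geometry of the endo saddle point, in which the aldehyde's carbonyl group is s-cis to the reacting double bond beside it. How close have the two carbons come? The optimised structure has C5-C4 at 2.11 Å at the transition state. On that distance, the forecast of 2.15 Å for C5-C4 was 0.04 Å too long, which counts as a hit. And the nitrogen end? There the same structure shows N8-C6 at 2.46 Å. The forecast of 2.42 Å for N8-C6 was 0.04 Å too short, which counts as a hit.

Distances alone do not say how much bonding exists, and that question needs a definition: charges are IAO charges and bond orders are Wiberg bond orders in the IAO basis, at B3LYP-D3(BJ)/def2-SVP. By that measure, C5-C4 has covered 40% of the way to its product bond order at the transition state, and N8-C6 has covered 17% of the way to its product bond order. Over both bonds, the two forming bonds have made 28% of their change in bond order on average. As to where the saddle point lies on the path, the blind forecast that the transition state would be early holds: this is an early transition state.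

The remaining question is how high the climb is, and an energy means something only with its convention stated: the level is ωB97M-V/def2-TZVP//B3LYP-D3(BJ)/def2-SVP in the gas phase and the energies are given in electronic energy, unless something else is named; a barrier is counted from the separated molecules. The calculation gives a 7.3 kcal/mol barrier in electronic energy above the separated molecules at ωB97M-V/def2-TZVP//B3LYP-D3(BJ)/def2-SVP in the gas phase. Against this number, the blind forecast of 12.5 kcal/mol for the barrier in electronic energy above the separated molecules at ωB97M-V/def2-TZVP//B3LYP-D3(BJ)/def2-SVP in the gas phase was 5.2 kcal/mol too high.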